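The forecaster thought first of an exchange: two oxygen substituents would trade places across a two-carbon unit. The drawn reactant `C[O:1][CH2:5][C:9]1(O)O[O:4]1` supports the bookkeeping. C9 carries a hydroxyl group, the arm through C5, and both oxygens of a three-membered peroxide ring, O4 being one of them. C5 is a methylene carbon bonded to the methoxy oxygen O1. In the product `C[O:1][C:9]1(O)O[O:4][CH2:5]1` the methoxy oxygen stands on C9 and O4 stands on C5, so the peroxide ring now has four members.

Which bonds must change? C9-O4 breaks and C5-O1 breaks. C9-O1 forms and C5-O4 forms. The four atoms involved are C9, O4, C5 and O1.

What would such a passage cost? The forecaster reasoned that each migrating oxygen would be only partly bonded to both carbons on the way. It reasoned that the lone pairs could not line up with the breaking and forming orbitals, and that the exchange should therefore be expensive. Against this, the forecaster argued that the oxygen substituents on C9 would help that carbon carry positive charge as O4 departs. It thought that the peroxide oxygen next to O4 could support negative character there. Opening the three-membered ring was expected to help as well. From these the forecaster concluded that the cost would be softened but would remain.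

What would the saddle point look like? The forecaster pictured both partial bonds at C9 as stretched, and it expected the breaking one to be the shorter of the two. It guessed that the transition state would lie about midway along the path.

Now the optimised geometry. The reacting atoms form a ring of four atoms, and the vibrational analysis shows a single imaginary frequency of 618i cm-1. The breaking bond of the peroxide ring starts with C9-O4 at 1.39 Å at the reactant end of the path, and the saddle point has C9-O4 at 2.04 Å at the transition state. On this distance, the forecast of 1.95 Å for C9-O4 is 0.09 Å shorter than the calculated value and counts as a hit.

How close has the methoxy oxygen come to C9? The same structure shows C9-O1 at 1.68 Å, against C9-O1 at 1.38 Å at the product end of the path. The blind forecast of 2.05 Å for C9-O1 at the transition state is 0.37 Å longer than the calculated value. The guess that the breaking bond would be the shorter of the two at C9 does not hold.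

The two bonds at C5 complete the ring, with C5-O1 at 1.87 Å and C5-O4 at 2.28 Å.

How high is the pass? A convention is needed here: what follows is electronic energy at B3LYP-D3(BJ)/def2-SVP in the gas phase wherever nothing else is named, with each barrier counted from the minimum at the reactant end of the path. The climb comes out as a barrier in electronic energy above the minimum at the reactant end of the path at B3LYP-D3(BJ)/def2-SVP in the gas phase that comes to 78.0 kcal/mol. For the height, the blind forecast of 48.0 kcal/mol for the barrier in electronic energy above the minimum at the reactant end of the path at B3LYP-D3(BJ)/def2-SVP in the gas phase lies 30.0 kcal/mol under the calculated value.

How far have the bonds come at the top? A word on the measures: the bond orders are of Wiberg's kind, in the IAO basis and the charges are IAO charges. Bond by bond, C9-O4 has covered 91% of the way to its product bond order at the transition state, while C5-O4 has covered 30% of the way to its product bond order. Over the whole set, the four forming and breaking bonds have made 57% of their change in bond order on average. As to where the saddle point lies, the blind forecast that the transition state would be central holds: the saddle point is central.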